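Look first at what sits on and next to the reacting atoms. The first partner, `Br[c:4]1[cH:9][cH:3]o[cH:2]1`, has a five-membered ring with one oxygen; that oxygen is flanked by C2 and C3, and the bromine stands on C4, next to C2. The second partner, `[CH2:7]=[C:1](F)C(=O)OC`, carries a fluorine and a methyl ester group on C1, while C7 is a plain methylene end. Which bonds must change? C3-C7 forms and C2-C1 forms, C7-C1 drops to a single bond, and the product `COC(=O)[C@@:1]1(F)[CH2:7][C@@H:3]2[CH:9]=[C:4](Br)[C@H:2]1O2` keeps its one ring double bond between C9 and C4, with the oxygen as a bridge.

How high would you put the climb from the drawings alone? The forecaster reasoned that the bromine would make the ring a little less willing to donate. It thought that the ring oxygen would keep it moderately reactive. The forecaster argued that the ring would pay a price for giving up its special stabilisation. It therefore expected a barrier somewhat above that of an open-chain partner, and it expected a reaction that releases energy clearly but not strongly.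

Now you need a convention: energies are given in electronic energy at ωB97M-V/def2-TZVP//B3LYP-D3(BJ)/def2-SVP in the gas phase, unless something else is named, and a barrier is counted from the separated molecules. For this saddle point, exo and with six reacting atoms in a ring, the calculation finds a barrier in electronic energy above the separated molecules at ωB97M-V/def2-TZVP//B3LYP-D3(BJ)/def2-SVP in the gas phase that comes to 20.0 kcal/mol. On the barrier, the blind forecast of 21.0 kcal/mol for the barrier in electronic energy above the separated molecules at ωB97M-V/def2-TZVP//B3LYP-D3(BJ)/def2-SVP in the gas phase came out 1.0 kcal/mol too high, which counts as a hit. The energy of the whole step: the blind forecast of -14.0 kcal/mol for the reaction energy in electronic energy between the separate, relaxed molecules of the two sides at ωB97M-V/def2-TZVP//B3LYP-D3(BJ)/def2-SVP in the gas phase came out 1.7 kcal/mol too high, which counts as a hit.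

What happens when you change the kind of energy? As a start, going from electronic energy to electronic energy with zero-point energy at B3LYP-D3(BJ)/def2-SVP in the gas phase moves the barrier, counted from the separated molecules, by 1.0 kcal/mol, which counts as about the same. Next, going from electronic energy to enthalpy at B3LYP-D3(BJ)/def2-SVP in the gas phase moves the barrier, counted from the separated molecules, by 0.5 kcal/mol, which counts as about the same. Free energy is another matter: going from electronic energy to free energy (harmonic, 1 atm) at B3LYP-D3(BJ)/def2-SVP in the gas phase raises the barrier, counted from the separated molecules, by 14.3 kcal/mol. With the low modes treated after Grimme you get a barrier in free energy (low modes after Grimme, 1 atm) above the separated molecules at ωB97M-V/def2-TZVP//B3LYP-D3(BJ)/def2-SVP in the gas phase that comes to 35.0 kcal/mol. The standard state of a free energy names the pressure or concentration at which each species is taken, and for dissolved species the usual choice is one mole per litre. With that choice the result is a barrier in free energy (low modes after Grimme, 1 M) above the separated molecules at ωB97M-V/def2-TZVP//B3LYP-D3(BJ)/def2-SVP in the gas phase that comes to 33.1 kcal/mol.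

And from where do you count? Start from the complex, and the same saddle point has a barrier in electronic energy above the complex of the two partners at ωB97M-V/def2-TZVP//B3LYP-D3(BJ)/def2-SVP in the gas phase that comes to 25.4 kcal/mol.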